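How does this carboxylate come apart, and what does that cost in energy?

Good question, and we can begin with nothing but the drawing. The reactant is `FC(F)(F)c1ccc[c:7]2c1[c:8]([C:4](=[O:9])[O-:10])[n:2][o:5]2`. On C8 sits the carboxylate group, with C4 as its carbon and O9 and O10 as its oxygens, and the negative charge is drawn on O10. Next to C8 in the ring stands N2, N2 is bonded to O5, and O5 is bonded to C7. The trifluoromethyl group stands on the benzene ring, on the carbon next to the fusion carbon that holds C8. A five-membered ring is fused to a benzene ring. That ring is made of C7, C8, N2, O5 and the fusion carbon between C7 and C8.

Now take the whole step as drawn: `FC(F)(F)c1ccc[c:7]2c1[c:8]([C:4](=[O:9])[O-:10])[n:2][o:5]2>>[O:9]=[C:4]=[O:10].FC(F)(F)c1ccc[c:7]([O-:5])c1[C:8]#[N:2]`. Reading across the arrow, two bonds break: C4-C8 and N2-O5. C4 leaves with O9 and O10 as carbon dioxide, `[O:9]=[C:4]=[O:10]`. O10-C4 rises to a double bond. The other product is `[N:2]#[C:8]c1[c:7]([O-:5])cccc1C(F)(F)F`. There the negative charge is drawn on O5, which stays on C7, and C8-N2 is the triple bond of a cyano group. The five-membered ring is open between N2 and O5, while the benzene ring and its trifluoromethyl group are drawn unchanged.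

The step drawn here, read from left to right, is a Kemp decarboxylation, in which a 1,2-benzisoxazole-3-carboxylate loses carbon dioxide in one step as the N-O bond breaks.

Two conventions come in here. The level is B3LYP-D3(BJ)/ma-def2-SVP (with p functions on hydrogen) in a conductor-like polarizable continuum model of acetonitrile and the energies are given in electronic energy, unless something else is named; a barrier is counted from the minimum at the reactant end of the path; the geometries were optimised in that medium too. Bond orders are Wiberg bond orders in the IAO basis and charges are IAO charges.

Let us walk along the path slowly. The atoms to watch are C4 and C8, and N2 and O5: at 3% of the stretch of the path in which the bonds change the electronic energy at B3LYP-D3(BJ)/ma-def2-SVP (with p functions on hydrogen) in a conductor-like polarizable continuum model of acetonitrile is 4.6 kcal/mol above the minimum at the reactant end of the path, with C4-C8 at 1.62 Å (bond order 0.83), N2-O5 at 1.51 Å (0.95). Keep C4-C8 and N2-O5 in view on the way up.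

Where does the transition state lie? The transition state lies at 50% of the stretch of the path in which the bonds change. Judged by how far the bond changes have come at the transition state, 56% on average (under 40% early, over 60% late), the transition state is central; the per cent of the stretch says where it lies on the way, which is another measure.

How high does it stand? The calculation gives a 21.4 kcal/mol barrier in electronic energy above the minimum at the reactant end of the path at B3LYP-D3(BJ)/ma-def2-SVP (with p functions on hydrogen) in a conductor-like polarizable continuum model of acetonitrile. Beside that barrier stands a 26.9 kcal/mol barrier in electronic energy above the minimum at the reactant end of the path at ωB97M-V/def2-TZVP//B3LYP-D3(BJ)/ma-def2-SVP (with p functions on hydrogen) in a conductor-like polarizable continuum model of acetonitrile. The path has a single stage.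

Beyond the transition state, C4-C8 and N2-O5 are again the bonds to read: at 97% of the stretch of the path in which the bonds change the electronic energy at B3LYP-D3(BJ)/ma-def2-SVP (with p functions on hydrogen) in a conductor-like polarizable continuum model of acetonitrile is 5.0 kcal/mol above the minimum at the reactant end of the path, with C4-C8 at 2.35 Å (bond order 0.06), N2-O5 at 2.40 Å (0.07). The point at 97% of that stretch is not the path's end: its energy stands 31.2 kcal/mol above the minimum at the product end of the path. For the step as a whole, the calculation finds a reaction energy in electronic energy between the minima at the two ends of the path at B3LYP-D3(BJ)/ma-def2-SVP (with p functions on hydrogen) in a conductor-like polarizable continuum model of acetonitrile that comes to -26.2 kcal/mol.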